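When `C[Si](C)(C)C[C@H]1C=CCN=N1` gives up molecular nitrogen, how far apart do the barriers to the E-alkene and the Z-alkene lie?

Let us draw the molecule with its labels: `C[Si](C)(C)C[C@H:1]1[CH:4]=[CH:7][CH2:5][N:2]=[N:9]1`. We have a six-membered ring with two neighbouring nitrogens in it. C1 carries the trimethylsilylmethyl group and is a stereocentre, C4 and C7 share the ring's carbon-carbon double bond, and C5 is a plain methylene. N9 is bonded to C1, N2 is bonded to C5, and a double bond joins the two nitrogens.

Now we read off what has to happen. C1-N9 breaks and C5-N2 breaks. C1-C4 rises to a double bond, C7-C5 rises to a double bond, and C4-C7 drops to a single bond. N2-N9 rises to a triple bond, and the two nitrogens leave as `N#N`. Written out on one line, the E-alkene case is `C[Si](C)(C)C[C@H:1]1[CH:4]=[CH:7][CH2:5][N:2]=[N:9]1>>C[Si](C)(C)C/[CH:1]=[CH:4]/[CH:7]=[CH2:5].[N:2]#[N:9]`.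

Both paths share this list of bonds, and they part by the geometry of the new C1-C4 double bond. One path ends in the E-alkene `[CH2:5]=[CH:7]/[CH:4]=[CH:1]/C[Si](C)(C)C`, the other in the Z-alkene `[CH2:5]=[CH:7]/[CH:4]=[CH:1]\C[Si](C)(C)C`. On the new double bond between C1 and C4, C1 keeps the silicon-bearing group and C4 holds the vinyl end built from C7 and C5. Whether those two stand on opposite sides or on the same side is what the letters E and Z say.

We are going to talk about progress along these bonds, and for that by bond order is meant the Wiberg bond order in the IAO basis, by charge the IAO charge, at B3LYP-D3(BJ)/def2-SVP.

Three questions stand open. At each transition state, has C1-N9 come as far as C5-N2? How high is each barrier above the shared reactant? And do the two products lie apart in energy?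

We walk the E-alkene path up from the ring to its saddle point, with the two carbon-nitrogen bonds in view: at the E-alkene transition state, C1-N9 and C5-N2 are about equally far along. Then we repeat the walk on the other path: at the Z-alkene transition state, C5-N2 and C1-N9 are about equally far along. Where along the way do these saddle points stand? In the calculation, the transition state is early in both paths.

Now the heights. Unless something else is named, an energy here is an electronic energy at ωB97M-V/def2-TZVP on geometries from B3LYP-D3(BJ)/def2-SVP in the gas phase, and a barrier is counted from the reactant at its lowest located minimum. From that common reactant, going from the E-alkene path to the Z-alkene path raises the barrier in electronic energy above the reactant at its lowest located minimum at ωB97M-V/def2-TZVP//B3LYP-D3(BJ)/def2-SVP in the gas phase by 5.5 kcal/mol, from 10.5 kcal/mol to 16.0 kcal/mol. The E-alkene path is favoured over the Z-alkene path, of the paths computed.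

And the products? The reaction energy in electronic energy between the separate, relaxed molecules of the two sides at ωB97M-V/def2-TZVP//B3LYP-D3(BJ)/def2-SVP in the gas phase on the E-alkene path, -38.2 kcal/mol, and that on the Z-alkene path, -37.7 kcal/mol, are about the same.

We put the two saddle points side by side. How evenly does each one share out the breaking of C1-N9 and C5-N2? The synchronicity at the Z-alkene transition state, 1.00, is larger than that at the E-alkene transition state, 0.93. What of the mean progress of those bonds and the charges on the four atoms that lose them? The two paths are about the same in the mean share of their change in bond order that the two breaking bonds have made, the charge on C1, the charge on C5, the charge on N2 and the charge on N9, all at the transition state.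

Finally, we set a second comparison of the two barriers beside that gap: the barrier in electronic energy above the reactant at its lowest located minimum at B3LYP-D3(BJ)/def2-SVP in the gas phase on the Z-alkene path, 12.5 kcal/mol, is higher than that on the E-alkene path, 8.0 kcal/mol.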